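The question: in the step `C=[C:9]=[CH2:2].N[CH2:4][CH2:3]N>>C=[CH:9][CH3:2].N/[CH:4]=[CH:3]/N`, which bonds change, and how far apart do two kinds of calculation put its barrier, for this step and for a next one of its class?

An amino group sits on C3 and another on C4, the two neighbouring carbons of the diamine `NCCN`, while the allene `C=[C:9]=[CH2:2]` has C9 as its central carbon, C2 as one methylene end and a second, unlabelled methylene end on C9. The steps of its class are taken from two public data sets and computed anew: those in which the same pattern of bonds between the same elements forms, breaks and changes in order.

Every molecule in the step is neutral as drawn. In the diamine, C3 carries H3, a second hydrogen and its amino group, and C4 carries H4, a second hydrogen and its amino group; a single bond joins C3 and C4. In the allene, C9 bears no hydrogen and has two double bonds, one to C2 and one to the unlabelled carbon, and C2 bears two hydrogens and no other group. The diamine is the hydrogen source and the allene takes up both hydrogens. H3-C3 breaks and C2-H3 forms; H4-C4 breaks and C9-H4 forms. Two bonds therefore break and two form, all of them to hydrogen. C2-C9 drops to a single bond and C4-C3 rises to a double bond. No bond to either nitrogen forms or breaks, and the double bond from C9 to the unlabelled carbon is untouched. At the saddle point the reacting atoms form a ring of six atoms. What is new in propene, `C=[CH:9][CH3:2]`, is a methyl group at C2 and a hydrogen on C9. What is new in `N/C=C/N` is the double bond between the two amino-bearing carbons, each of which now bears one hydrogen.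

Geometries from B3LYP-D3(BJ)/def2-SVP; on them electronic energies in the gas phase, barriers from the separated molecules. This step's barrier is 44.4 kcal/mol at B3LYP/def2-SVP and 39.3 kcal/mol at B3LYP-D3(BJ)/def2-SVP: it moves by -5.1 kcal/mol. The 71 steps of its class computed alike show -5.7 kcal/mol in the median for that change, eight of ten between -6.9 kcal/mol and -4.7 kcal/mol: this step lies inside that span. A next step of this class computed alike: its barrier at B3LYP/def2-SVP plus the class's median, give or take 1.2 kcal/mol, is what to expect at B3LYP-D3(BJ)/def2-SVP: it held in eight of ten or more of these steps. For this step too the sum came within the allowance: 38.7 kcal/mol, 0.6 kcal/mol from its barrier at B3LYP-D3(BJ)/def2-SVP; taken as it is, the barrier at B3LYP/def2-SVP misses that at B3LYP-D3(BJ)/def2-SVP by 5.1 kcal/mol; this step is one of the 71 steps counted.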